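In `CC[C:2]#[N+:3][N-:5]c1ccccc1` an ethyl group sits on C2 and a phenyl group on N5, at the two ends of the chain of C2, N3 and N5. The partner `C[C:4]#[CH:7]` carries a methyl group on C4 and a hydrogen on C7. The partner `CO[C:4]#[CH:7]` carries a methoxy group on C4, with its oxygen bonded directly to C4, and again a hydrogen on C7. The reaction of the methyl member is drawn as `CC[C:2]#[N+:3][N-:5]c1ccccc1.C[C:4]#[CH:7]>>CC[c:2]1[n:3][n:5](-c2ccccc2)[cH:7][c:4]1C`, and the methoxy member differs from it in that one group. Two bonds form, C2-C4 and N5-C7. The products `CC[c:2]1[n:3][n:5](-c2ccccc2)[cH:7][c:4]1C` and `CC[c:2]1[n:3][n:5](-c2ccccc2)[cH:7][c:4]1OC` each hold a five-membered ring with two neighbouring nitrogens. The one change sits directly on C4, an atom that gains a bond.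

From these structures the forecaster reasoned that the methoxy group would act as a strong pi donor. It reasoned that this donor would concentrate density on C7 and leave C4 relatively electron-poor. The forecaster assumed C2 to be the electrophilic end and N5 the electron-rich end. That polarity would pair C7 with C2 and C4 with N5. The forecaster judged the drawn pairing to be a mismatch for the methoxy member, and it thought the gain from a raised alkyne orbital would be largely forfeited. A methyl group should polarize its alkyne only weakly, so the same mismatch should cost that member little. The forecaster pictured the methoxy group closer to the ethyl group on C2, and it thought this would add a small penalty. The forecaster expected the methyl member to have the lower barrier, and it guessed a gap between the two.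

Unless the sentence names something else, read every energy as electronic energy at ωB97M-V/def2-TZVP on geometries from B3LYP-D3(BJ)/def2-SVP in the gas phase and every barrier as measured from the separated molecules. The blind forecast that the methyl member would have the lower barrier does not hold: the barrier in electronic energy above the separated molecules at ωB97M-V/def2-TZVP//B3LYP-D3(BJ)/def2-SVP in the gas phase for the methyl member, 9.6 kcal/mol, is higher than that for the methoxy member, 7.1 kcal/mol. On the size of the gap, the blind forecast of 1.5 kcal/mol for the gap by which the methyl member would lie below the other, both barriers taken in electronic energy above the separated molecules at ωB97M-V/def2-TZVP//B3LYP-D3(BJ)/def2-SVP in the gas phase, came out 4.0 kcal/mol too large. Going from methyl to methoxy on C4, the barrier in electronic energy above the separated molecules at ωB97M-V/def2-TZVP//B3LYP-D3(BJ)/def2-SVP in the gas phase of the methoxy member lies 2.5 kcal/mol below that of the methyl member.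

The transition states of the two members come next. The bond orders are of Wiberg's kind, in the IAO basis, at B3LYP-D3(BJ)/def2-SVP. The transition state is early in both members. The group stands on C4. The bond to ask about next is C2-C4, and then N5-C7. For the progress of these bonds, the two members are about the same in the mean share of their change in bond order that the two forming bonds have made, the share of its change in bond order that C2-C4 has made and the share of its change in bond order that N5-C7 has made, all at the transition state. Taken bond by bond, C2-C4 and N5-C7 are about equally far along at the transition state of the methyl member. How evenly do the two bonds change in each member? The synchronicity at the transition state of the methoxy member, 0.79, is smaller than that at the transition state of the methyl member, 0.92.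

Where does the step end? The reaction energy in electronic energy between the separate, relaxed molecules of the two sides at ωB97M-V/def2-TZVP//B3LYP-D3(BJ)/def2-SVP in the gas phase for the methyl member, -106.5 kcal/mol, is higher than that for the methoxy member, -113.2 kcal/mol. A second pair of barriers stands beside the first, and the barrier in electronic energy above the separated molecules at B3LYP-D3(BJ)/def2-SVP in the gas phase for the methyl member, 6.2 kcal/mol, is higher than that for the methoxy member, 3.6 kcal/mol.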